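`CC[C:9]#[N+:4][CH2-:1].CS[C:6]#[CH:2]>>CC[C:9]1=[N:4][CH2:1][CH:2]=[C:6]1SC`

`c1ccc([C:9]#[N+:4][CH2-:1])cc1.CS[C:6]#[CH:2]>>CS[C:6]1=[CH:2][CH2:1][N:4]=[C:9]1c1ccccc1`

Taken from left to right as drawn, each of the two reactions is a 1,3-dipolar cycloaddition of a nitrile ylide to an alkyne.

The two structures differ in one group: ethyl in the ethyl member, phenyl in the phenyl member. On the left-hand side of each reaction stand two molecules: a nitrile ylide, whose chain runs from C9 through N4 to the methylene end C1, and an alkyne, whose C6 carries a methylsulfanyl group and whose C2 carries a hydrogen. N4 bears a formal positive charge and C1 a formal negative charge. On the right-hand side stands one neutral molecule with a five-membered ring. Two bonds form in both members: C9-C6 joins one end of the ylide to the sulfur-bearing alkyne carbon, and C1-C2 joins the other end to the terminal alkyne carbon. No bond breaks outright. C6-C2, a triple bond on the left, is a double bond in the ring, and the carbon-nitrogen triple bond of the ylide is a carbon-nitrogen double bond there. The varied group stands directly on C9, an atom whose bonds change: on the left it is attached to the triple-bonded carbon of the ylide, and on the right to the ring carbon that carries the double bond to N4 and the new bond to C6.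

Both reaction energies are defined alike: the difference between the separate, relaxed molecules of the two sides, with the left-hand side subtracted; the level B3LYP-D3(BJ)/def2-SVP and the gas phase are common to the four reaction energies; the four numbers rest on the structures optimised at B3LYP-D3(BJ)/def2-SVP, on which the harmonic frequencies are computed at the same level; two reaction energies within 1.0 kcal/mol of each other are too close to call; otherwise the more negative one is named as the lower; in the zero-point-corrected energy each molecule's electronic energy is raised by the zero-point energy of its harmonic vibrations.

In electronic energy the ethyl member shows a reaction energy of -96.5 kcal/mol, the phenyl member one of -94.1 kcal/mol; the two differ by 2.4 kcal/mol, with the ethyl member the lower.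

For the reaction energy in the zero-point-corrected energy the calculation returns -90.7 kcal/mol for the ethyl member and -88.4 kcal/mol for the phenyl member; the ethyl member's reaction energy is the lower of the two, by 2.3 kcal/mol.

On paper, the phenyl member's reaction forwards and the ethyl member's backwards add up to an exchange, whose energy is the phenyl member's reaction energy less the ethyl member's.

From electronic energy to the zero-point-corrected energy, +5.8 kcal/mol is the shift of the ethyl member's reaction energy and +5.7 kcal/mol that of the phenyl member's; the difference was +2.4 kcal/mol and becomes +2.3 kcal/mol: a change of 0.1 kcal/mol.

For this class the count runs over 330 pairs, which draw on 305 reactions: the median shift of a reaction energy is 5.7 kcal/mol in size, the median change of a difference 0.1 kcal/mol; eight in ten differences change by 0.5 kcal/mol or less; of 193 pairs with a lower member in electronic energy, that member is still the lower in the zero-point-corrected energy in 187, the other one in none, and the call is too close in 6; this pair is one of the pairs counted for the class.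

If a pair is a new one of this class, no correction is applied: the difference in electronic energy is taken over in the zero-point-corrected energy, and eight times out of ten that misses by 0.5 kcal/mol or less; the ranking is kept in 187 of 193 ranked pairs; single reaction energies are shifted at least twice as much, 5.7 kcal/mol against 0.1 kcal/mol in the median; the counts compare one setting with the other and give no verdict on the harmonic treatment.

In this pair the difference changes by 0.1 kcal/mol, within the rule's 0.5 kcal/mol; in electronic energy as in the zero-point-corrected energy, the lower reaction energy belongs to the ethyl member.

How often such an estimate holds was counted on some computed cases of the class; for further cases it may hold less often.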